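`[CH3:4][C@@H:1](N1CCN(CC1)S(=O)(=O)c1ccc(C(C)(C)C)cc1)[C:6](=[O:2])[N:7]1[CH2:5]CCC[CH2:3]1`

The moving part is C6-N7, the bond from the carbonyl carbon to the nitrogen of the piperidine ring. The whole molecule looks like this: `[CH3:4][C@@H:1](N1CCN(CC1)S(=O)(=O)c1ccc(C(C)(C)C)cc1)[C:6](=[O:2])[N:7]1[CH2:5]CCC[CH2:3]1` What happens here is a turn about the carbon-nitrogen bond in a tertiary amide. On the other side of the carbonyl, C1 carries methyl C4 and a piperazine nitrogen, and the far nitrogen of that ring holds a sulfonyl group on a benzene ring with a tert-butyl group. Both geometries and energies rest on the neural network potential OrbMol v2.

The forecaster began with the nitrogen lone pair, which feeds into the carbonyl and gives C6-N7 partial double-bond character that turning the bond must break. At the saddle point N7 was pictured as pyramidal, its lone pair lying roughly in the carbonyl plane, with the axis stretched toward a single bond and C6-O2 a little shorter. With no polar surroundings to support the charge-separated amide, the barrier was placed at the level of a simple dialkyl amide in the gas phase. The branched group on C6 was thought to press on C5, opposite O2, at the start, and turning was taken to relieve this and trim the barrier. The electron-withdrawing nitrogen on C1 was weighed as a faint opposing pull, mistakenly thought to be weakened by the sulfonyl group, which itself withdraws electrons and would if anything strengthen that pull. The ease with which the piperidine nitrogen pyramidalizes counted as a further small help. Start and end were seen to differ only through ring conformation and the chiral centre, so both directions were given about equal barriers.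

Here is what the calculation found. The ring carbons C3 and C5 both sit on N7. At the start C3 stands on the side of O2, and at the end C5 does. Gas-phase electronic energy is meant, counted from the starting form. The molecule makes a climb of 17.8 kcal/mol to the saddle point. A single initial conformer stands behind the barrier. On the barrier the forecaster gave 15.0 kcal/mol, which is 2.8 kcal/mol too low. The end minus the start comes to 0.0 kcal/mol, and the two count as level.

C6-N7 is 1.36 Å at the start, 1.43 Å at the saddle point and 1.36 Å at the end. For the axis at the saddle point the guess came to 1.45 Å, 0.02 Å too long. At the saddle point the total of the bond angles around N7 comes to about 335°; it is 360° at the start and 359° at the end. At the saddle point C6-O2 is 1.21 Å; it is 1.23 Å at the start and 1.22 Å at the end. At the saddle point C3 and C5 straddle the carbonyl plane and lean toward O2. The dihedral angle O2-C6-N7-C5 reads 56° at the saddle point, against about -175° at the start and about 0° at the end. At the transition state the torsion O2-C6-N7-C3 comes to -72°; it is about 0° at the start and about -170° at the end. C6-C1 is 1.54 Å at all three points. The group joined through C1-C6 turns as well: the torsion C4-C1-C6-O2 runs from about -50° through 5° in the transition structure to about 100°.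

The potential mimics ωB97M-V with def2-TZVPD. The piperazine ring and the sulfonyl end stay bonded as drawn throughout. Only one of the two paths over the top was followed.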